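What did the forecaster have in hand? Only the drawn structures, the list of bonds that change, and the question asked; not a single computed length or energy. The reaction is `C=C(C)[S:8]C.C[C:3](=[O:5])[O:7][OH:9]>>C=C(C)[S@:8](C)=[O:9].C[C:3]([OH:5])=[O:7]`, and partner A is `C=C(C)[S:8]C`, which bears S8, and partner B is `C[C:3](=[O:5])[O:7][OH:9]`, which bears H9, C3, O5, O7 and O9. As drawn, S8-O9 forms and H9-O5 forms, while O9-H9 breaks and O9-O7 breaks.

From the structures the forecaster pictured the sulfur lone pair attacking O9 while the proton would pass within the same molecule to O5. The forecaster reasoned that the leaving fragment would depart as a neutral acid, so that the electronic cost should be low. It reasoned that the loss of translational and rotational freedom on joining two molecules would supply a large share of the free energy barrier. The forecaster thought that the alkenyl group on sulfur would draw on the lone pair and weaken the nucleophile, and that the methyl group on the alkene would partly give density back. The barrier was therefore expected to lie somewhat above that of a plain dialkyl sulfide. For the geometry the forecaster argued that a good nucleophile meeting a weak peroxide bond should reach the saddle point before much reorganisation. The peroxide bond was expected to be stretched moderately, and the sulfur-oxygen contact was expected to be still long. The forecaster concluded that the transition state would be early.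

What has to be known before anything else? The geometry at the saddle point. How close has sulfur come to the oxygen it receives? The optimised structure has S8-O9 at 2.13 Å at the transition state, against S8-O9 at 1.54 Å at the product end of the path. The blind forecast of 2.05 Å for S8-O9 at the transition state was 0.08 Å too short, which counts as a hit. And how much has the peroxide bond given way? It starts with O9-O7 at 1.43 Å at the reactant end of the path and stands at the saddle point with O9-O7 at 1.85 Å at the transition state. On this second length, the forecast of 1.82 Å for O9-O7 was 0.03 Å too short, which counts as a hit. Where is the proton? In the computed structure, O9-H9 at the transition state, 1.01 Å, is shorter than H9-O5, 1.66 Å.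

Lengths alone do not tell how much bonding has changed, and a convention is needed: by bond order is meant the Wiberg bond order in the IAO basis, by charge the IAO charge, at B3LYP-D3(BJ)/def2-SVP. With it, S8-O9 has covered 38% of the way to its product bond order at the transition state and O9-O7 has covered 50% of the way to its product bond order. For the two bonds to hydrogen, H9-O5 has covered 15% of the way to its product bond order and O9-H9 has covered 6% of the way to its product bond order. Over the set, the four forming and breaking bonds have made 27% of their change in bond order on average. As to where the saddle point lies on the path, the blind forecast that the transition state would be early holds: the saddle point is early.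

Which way does charge move between the molecules? In the computed orbitals, the gap from the HOMO of partner A to the LUMO of partner B at B3LYP-D3(BJ)/def2-SVP, 5.4 eV, is smaller than the gap from the HOMO of partner B to the LUMO of partner A at B3LYP-D3(BJ)/def2-SVP, 7.9 eV, and partner A has given up 0.46 e of charge at the transition state.

How high is the climb? That question needs a convention too: the level is ωB97X-D/def2-SVP//B3LYP-D3(BJ)/def2-SVP in the gas phase and the energies are given in free energy (low modes after Grimme, 1 atm), unless something else is named; a barrier is counted from the separated molecules. What does each molecule pay to reach its shape at the saddle point? Here the electronic distortion energy of partner A at B3LYP-D3(BJ)/def2-SVP in the gas phase, 0.6 kcal/mol, is smaller than that of partner B, 27.4 kcal/mol. The full account is that the 0.6 kcal/mol of electronic energy to distort partner A, the 27.4 kcal/mol of electronic energy to distort partner B and the electronic interaction energy of -23.4 kcal/mol between them add up to the barrier of 4.6 kcal/mol in electronic energy above the separated molecules at B3LYP-D3(BJ)/def2-SVP in the gas phase. Does the choice of functional matter? A look across the methods says that keeping the structures of the saddle point and of the minima on both sides as B3LYP-D3(BJ)/def2-SVP gave them, the barrier in free energy (low modes after Grimme, 1 atm) above the separated molecules in the gas phase is 16.6 kcal/mol at B3LYP-D3(BJ)/def2-SVP, 16.6 kcal/mol at B3LYP-D3(BJ)/6-31G(d), 30.5 kcal/mol at M06-2X/6-31G(d), 27.3 kcal/mol at ωB97X-D/def2-TZVP and 27.4 kcal/mol at ωB97X-D/def2-SVP. The climb asked about comes out as a barrier of 27.4 kcal/mol in free energy (low modes after Grimme, 1 atm) above the separated molecules at ωB97X-D/def2-SVP//B3LYP-D3(BJ)/def2-SVP in the gas phase. The blind forecast of 22.0 kcal/mol for the barrier in free energy (low modes after Grimme, 1 atm) above the separated molecules at ωB97X-D/def2-SVP//B3LYP-D3(BJ)/def2-SVP in the gas phase was 5.4 kcal/mol too low.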